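The bonds to be made and broken are read off the reaction as drawn, `C[N:2]([Cl:6])[B-:3]1([c:8]2ccc(Cl)cc2)OCCO1>>C[N:2]([B:3]1OCCO1)[c:8]1ccc(Cl)cc1.[Cl-:6]`: C8-N2 forms, while C8-B3 and N2-Cl6 break. That makes one new bond and two lost ones. In the reactant, `C[N:2]([Cl:6])[B-:3]1([c:8]2ccc(Cl)cc2)OCCO1`, B3 carries the formal negative charge and has four neighbours: the two oxygens of a five-membered ring, the aryl carbon C8, and N2. Besides B3, N2 holds a methyl group and Cl6. The aryl ring bears a further chlorine at the position opposite C8, and this chlorine takes no part in the bonds that change. On the right of the reaction stand `C[N:2]([B:3]1OCCO1)[c:8]1ccc(Cl)cc1` and the free chloride ion `[Cl-:6]`. There N2 has the methyl group, C8 and B3 as neighbours, B3 has N2 and the two ring oxygens, the five-membered ring is still closed, and the formal negative charge sits on Cl6. The step drawn here, read from left to right, is a shift of carbon from boron to nitrogen with loss of chloride. N2 is shared by C8-N2 and N2-Cl6, and C8 is shared by C8-N2 and C8-B3, so the three changes meet at these two atoms.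

Two conventions apply to the path. Energies are given in electronic energy at B3LYP-D3(BJ)/ma-def2-SVP (with p functions on hydrogen) in a conductor-like polarizable continuum model of tetrahydrofuran and a barrier is counted from the minimum at the reactant end of the path, unless something else is named; the geometries were optimised in that medium too. Along the way, the charges are IAO charges and the bond orders are of Wiberg's kind, in the IAO basis.

On the climb, the atoms to watch are C8, B3, N2 and Cl6: the point at 26% of the stretch of the path in which the bonds change has an electronic energy at B3LYP-D3(BJ)/ma-def2-SVP (with p functions on hydrogen) in a conductor-like polarizable continuum model of tetrahydrofuran of 11.3 kcal/mol above the minimum at the reactant end of the path, with 2.23 Å for C8-N2 (bond order 0.21), 1.71 Å for C8-B3 (0.67), 2.35 Å for N2-Cl6 (0.46). How high is the barrier? The calculation places the transition state at a barrier that comes to 11.6 kcal/mol above the minimum at the reactant end of the path, in electronic energy at B3LYP-D3(BJ)/ma-def2-SVP (with p functions on hydrogen) in a conductor-like polarizable continuum model of tetrahydrofuran. Beside that barrier stands a barrier that comes to 21.7 kcal/mol above the minimum at the reactant end of the path, in electronic energy at ωB97M-V/def2-TZVP//B3LYP-D3(BJ)/ma-def2-SVP (with p functions on hydrogen) in a conductor-like polarizable continuum model of tetrahydrofuran. Where does the transition state lie? The three forming and breaking bonds have made 36% of their change in bond order at the transition state, on average: by that measure (under 40% early, over 60% late) it is early; where it lies on the way, in per cent of the stretch, is another measure. Which has moved on further at the transition state, N2-Cl6 or C8-N2? N2-Cl6 is further along than C8-N2 at the transition state. Do the bonds change together or one after the other? Along the path C8-N2 lags behind N2-Cl6. Along the path the bonds change in one stage. Where does each bond reach the midpoint of its change? N2-Cl6 reaches half of its change at 26% of the stretch of the path in which the bonds change, C8-B3 reaches half of its change at 45% of that stretch, and C8-N2 reaches half of its change at 48% of that stretch.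

Then the atoms to look at are C8 and N2, with B3 and Cl6 beside them: the point at 97% of the stretch of the path in which the bonds change has an electronic energy at B3LYP-D3(BJ)/ma-def2-SVP (with p functions on hydrogen) in a conductor-like polarizable continuum model of tetrahydrofuran of 49.0 kcal/mol below the minimum at the reactant end of the path, with 1.43 Å for C8-N2 (bond order 1.01), 2.21 Å for C8-B3 (0.06), 3.12 Å for N2-Cl6 (0.01). The point at 97% of that stretch is not the path's end: its energy stands 25.1 kcal/mol above the minimum at the product end of the path. The step comes out with a -74.1 kcal/mol reaction energy between the minima at the two ends of the path, in electronic energy at B3LYP-D3(BJ)/ma-def2-SVP (with p functions on hydrogen) in a conductor-like polarizable continuum model of tetrahydrofuran. On the same geometries the more reliable ωB97M-V/def2-TZVP gives this step a reaction energy of -65.1 kcal/mol.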